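The question is which bonds change in `CO[C:4]1=[C:2](OC(C)=O)[CH2:3][N:8]=[N:7][CH2:6]1>>CO[C:4]([C:2](OC(C)=O)=[CH2:3])=[CH2:6].[N:8]#[N:7]` and how high the barrier of this step is.

Two bonds have to break, C3-N8 and C6-N7, and no pair of atoms becomes newly bonded. Everything else is a change of bond order among atoms that stay joined: C3-C2 rises to a double bond, C4-C6 rises to a double bond, N7-N8 rises to a triple bond and C2-C4 drops to a single bond.

The reactant `CO[C:4]1=[C:2](OC(C)=O)[CH2:3][N:8]=[N:7][CH2:6]1` is a ring of six atoms, read round as C4, C2, C3, N8, N7 and C6. C4 and C2 carry the carbon-carbon double bond of the ring; C4 bears the methoxy group and C2 bears the acetoxy group. C3 and C6 are methylene carbons, and each holds one of the two doubly bonded nitrogens. Cutting C3-N8 and C6-N7 takes both nitrogens out of the ring as a unit, and this unit leaves as dinitrogen, `N#N`. The four carbons stay joined in the chain C3, C2, C4, C6, which is the diene `[CH2:6]=[C:4](OC)[C:2](=[CH2:3])OC(C)=O`: C3 and C6 are its methylene ends, and C2 and C4 are its inner carbons, still bearing the acetoxy and methoxy groups.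

The electrons can be counted round the ring in three pairs. The pair of the C2-C4 double bond goes into C4-C6, the pair of C6-N7 goes into N7-N8, and the pair of C3-N8 goes into C3-C2. The two breaking bonds are different as drawn: C3 stands next to C2, which bears the acetoxy group, and C6 stands next to C4, which bears the methoxy group. The remaining question is the height of the barrier of this step.

Energies are electronic, at B3LYP-D3(BJ)/def2-SVP; the barrier is counted from the minimum at the reactant end of the path; each number in a solvent rests on single points at the gas-phase geometries and is set against the gas phase; 0.5 kcal/mol or less counts as about the same. The calculation finds for this step a barrier of 9.1 kcal/mol in the gas phase. In the conductor-like model acetonitrile raises the barrier by 0.2 kcal/mol and toluene raises it by 0.2 kcal/mol: both count as about the same as in the gas phase. In SMD acetonitrile raises the barrier by 0.7 kcal/mol and toluene raises it by 0.5 kcal/mol: the second counts as about the same as in the gas phase. Which of the two continuum models is used, the conductor-like one or SMD, moves the barrier by no more than 0.5 kcal/mol for either solvent. Charges are IAO charges. The labelled atoms are the ring atoms as drawn, C2, C3, C4, C6, N7 and N8: at them C3-N8 and C6-N7 break, C3-C2 and C4-C6 rise to double bonds, N7-N8 rises to a triple bond and C2-C4 drops to a single bond. At the transition state the labelled atoms bear about as much charge, signs aside, as at the reactant end of the path. Take 100 steps computed alike whose labelled atoms bear about as much charge, signs aside, at the transition state: acetonitrile in the conductor-like model lowers the barrier in 51 of them, leaves it about the same in 33 and raises it in 16; this step is among the 33 with about the same barrier; in SMD acetonitrile raises this step's barrier.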